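The first glance goes to the drawing: `CS[C:9](=[S:4])[O:7][C@H:8](C)[CH2:6]C(C)C>>CS[C:9]([SH:4])=[O:7].CC(C)/[CH:6]=[CH:8]\C`. The forecaster reasoned that S4 would reach over to H6 on C6 in a thermal, unimolecular step.

As drawn, from left to right, this step is a Chugaev elimination.

I read the structures myself before going on. S4 is double-bonded to C9. C9 also carries a methylthio group and O7. O7 is joined to C8. C8 bears a methyl group and is joined to C6. C6 bears an isopropyl group and H6. That is the whole skeleton, and I commit to it. Now the changes as drawn. H6-S4 forms. H6-C6 breaks. C8-O7 breaks. C6-C8 rises to a double bond. O7-C9 rises to a double bond. C9-S4 drops to a single bond. In the alkene as drawn, the methyl group and the isopropyl group stand on the same side.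

Back to the forecaster's line of thought. The forecaster argued that C8 would take on a partial positive charge as its bond to O7 loosened. It reasoned that the methyl group on C8 would stabilise that charge moderately. It thought that the two alkyl groups would eclipse on the way to the cis alkene and would raise the barrier. The forecaster judged that S4 would be a good acceptor for the hydrogen. It expected the new bond between sulfur and hydrogen to be weak. It concluded that the main driving force would be the change from the carbon-sulfur double bond to the carbonyl. The forecaster inferred a figure for the barrier from these points. The forecaster pictured C8-O7 stretched at the saddle point. It pictured H6 about midway between C6 and S4. It concluded that the transition state would stand roughly midway between reactant and product.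

Now the calculation, and I start at the saddle point. The optimised structure has a single imaginary frequency of 337i cm-1. The reacting atoms form a ring of six atoms there. The four atoms H6, C6, C8 and O7 give an angle H6-C6-C8-O7 of -16° at the transition state. The path has a single stage.

I take the carbon-oxygen bond next. It begins with C8-O7 measuring 1.46 Å at the reactant end of the path. The saddle point has C8-O7 measuring 2.15 Å at the transition state. The forecast of 1.98 Å for C8-O7 came out 0.17 Å too short.

On to the sulfur side. There I find H6-S4 measuring 1.35 Å at the product end of the path. The saddle point has H6-S4 measuring 1.87 Å at the transition state. The forecast of 1.66 Å for H6-S4 came out 0.21 Å too short.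

One bond remains, the one that H6 gives up. The calculation has H6-C6 measuring 1.10 Å at the reactant end of the path, then H6-C6 measuring 1.21 Å at the transition state.

Lengths alone leave me short, so I turn to the electrons between the atoms. Charges are IAO charges and bond orders are Wiberg bond orders in the IAO basis, at B3LYP-D3(BJ)/def2-SVP. The saddle point carries a bond order of 0.27 for H6-S4 at the transition state, a bond order of 0.62 for H6-C6 and a bond order of 0.26 for C8-O7. By length and by bond order, H6 stays closer to C6 than the forecaster's midway picture had it. The other ring bonds show a bond order of 1.29 for C6-C8, a bond order of 1.53 for O7-C9 and a bond order of 1.29 for C9-S4. The bond order of H6-C6 at the transition state, 0.62, is larger than that of C8-O7, 0.26.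

Now I put each bond on its own scale. H6-S4 stands at 27% of its change in bond order at the transition state. H6-C6 stands at 34% of its change in bond order. C8-O7 stands at 70% of its change in bond order. On average the three forming and breaking bonds stand at 44% of their change in bond order. The blind forecast that the transition state would be central holds: the saddle point is central. At the transition state, H6-S4 is less advanced than C8-O7. At the transition state, H6-C6 is less advanced than C8-O7. Along the path C8-O7 changes before H6-S4. Along the path C8-O7 changes before H6-C6.

I check the motion at the saddle point too. Of the stretching of the three forming and breaking bonds in the imaginary mode, H6-S4 makes up 42%. Of the stretching of the three forming and breaking bonds in the imaginary mode, H6-C6 makes up 20%. Of the stretching of the three forming and breaking bonds in the imaginary mode, C8-O7 makes up 38%.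

The last question is how high the climb is. Unless something else is named, an energy here is a free energy (low modes after Grimme, 1 M) at ωB97M-V/def2-TZVP on geometries from B3LYP-D3(BJ)/def2-SVP in the gas phase, and a barrier is counted from the reactant at its lowest located minimum.

The two sides come in the plain way. The step has a reaction energy in free energy (low modes after Grimme, 1 M) between the separate, relaxed molecules of the two sides at ωB97M-V/def2-TZVP//B3LYP-D3(BJ)/def2-SVP in the gas phase that comes to -1.7 kcal/mol.

Continuum media get a look next. Going from the gas phase to a conductor-like polarizable continuum model of toluene at B3LYP-D3(BJ)/def2-SVP, in electronic energy, lowers the barrier, counted from the reactant at its lowest located minimum, by 1.6 kcal/mol. Going from the gas phase to a conductor-like polarizable continuum model of acetonitrile at B3LYP-D3(BJ)/def2-SVP, in electronic energy, lowers the barrier, counted from the reactant at its lowest located minimum, by 3.2 kcal/mol.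

Now the climb itself, back in the plain setting. Keeping the structures of the saddle point and of the minima on both sides as B3LYP-D3(BJ)/def2-SVP gave them, the barrier in free energy (low modes after Grimme, 1 M) above the reactant at its lowest located minimum in the gas phase is 32.0 kcal/mol at B3LYP-D3(BJ)/def2-SVP, 33.9 kcal/mol at B3LYP/6-31G(d), 38.4 kcal/mol at M06-2X/6-311+G(d,p), 39.7 kcal/mol at M06-2X/def2-TZVP and 38.2 kcal/mol at ωB97M-V/def2-TZVP. The blind forecast of 37.0 kcal/mol for the barrier in free energy (low modes after Grimme, 1 M) above the reactant at its lowest located minimum at ωB97M-V/def2-TZVP//B3LYP-D3(BJ)/def2-SVP in the gas phase came out 1.2 kcal/mol too low, which counts as a hit.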